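Notes to self. Read off the drawing `[N-:9]=[N+:2]=[O:8].CCOC[C:7]#[CH:1]>>CCOC[c:7]1[o:8][n:2][n:9][cH:1]1`: C7 of the alkyne carries the ethoxymethyl group, C1 at the other alkyne end carries one hydrogen, and nitrous oxide offers O8 at one end and N9 at the other, with N2 in the middle. As drawn, from left to right, this step is a 1,3-dipolar cycloaddition of nitrous oxide to an alkyne. Nitrous oxide, `[N-:9]=[N+:2]=[O:8]`, is a three-atom chain with a formal minus on N9 and a formal plus on N2. The other partner, `[CH:1]#[C:7]COCC`, is a terminal alkyne and an ether. On the right stands one molecule, `CCOC[c:7]1[cH:1][n:9][n:2][o:8]1`, a five-membered oxadiazole ring with no formal charges. New there are O8-C7 and N9-C1, the two bonds that close the ring. Nothing is gone outright. O8-N2 drops to a single bond. C7-C1 is a triple bond in the alkyne and a double bond in the ring in a Kekulé drawing. Geometries, harmonic frequencies and energies are all computed at B3LYP-D3(BJ)/def2-SVP in the gas phase; each reaction energy is the difference between the separate, relaxed molecules of the two sides: what the product side has, less what the reactant side has; the class is one in which two molecules become one; each species counts as an ideal gas at 1 atm, 298.15 K; what is called the entropy term is minus the temperature times the change of entropy: plus where entropy is lost, minus where it is gained. The correction of this step is +14.6 kcal/mol: its reaction energy is -46.7 kcal/mol in electronic energy and -32.1 kcal/mol in free energy. +12.2 kcal/mol is the entropy term by itself: two freely moving molecules have become one, which trades translation and rotation for vibration; beside the entropy term stands +2.4 kcal/mol of zero-point energy and thermal enthalpy. Across all classes, over 30,148 computed steps in which two molecules become one (none larger than 28 non-hydrogen atoms), the corrections have their median at +18.1 kcal/mol; +16.0 kcal/mol to +19.8 kcal/mol holds four in five; without a class to go by, the rule by the count of molecules gives the estimate: the electronic reaction energy plus 18.1 kcal/mol, with a margin of 2.1 kcal/mol. That count is mostly of cycloadditions, though, and a whole class of any kind can lie outside its margin, often at about 15 kcal/mol. Narrowed to this class (119 counted steps) the median correction is +15.0 kcal/mol and four in five fall between +14.5 kcal/mol and +16.3 kcal/mol; this step's own correction lies inside that range. For a further step of the class: add 15.0 kcal/mol to its electronic reaction energy to obtain the one in free energy; margin 1.3 kcal/mol, and at least four in five of the counted corrections lie that near the median; it is the correction's spread that the margin measures: how accurate the reaction energy is at this level is another matter. On this step, by the count of molecules alone, -46.7 kcal/mol plus 18.1 kcal/mol gives -28.6 kcal/mol, which lies 3.5 kcal/mol from the computed -32.1 kcal/mol: outside the count's margin of 2.1 kcal/mol. The class's rule yields -46.7 kcal/mol plus 15.0 kcal/mol, that is -31.7 kcal/mol, and leaves 0.4 kcal/mol to the computed -32.1 kcal/mol: inside the class's margin of 1.3 kcal/mol; on this step the class's rule is the closer of the two.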